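We begin at the methoxy end of `[cH:10]1cc2c(OC)c(OC)c([cH:6][c:7]2[n:4]1-[c:8]1[cH:5]ccc2ncc[cH:2][c:9]21)OC`, compound P: a row of methoxy groups sits on a six-membered ring, that ring is fused to a five-membered ring, and we follow the five-membered ring round to N4, which reaches through N4-C8 into a quinoline, a fused pair of six-membered rings with a ring nitrogen in its outer ring. Then we draw `[n:13]12c(c(c(-c3c(Cl)cc(F)cc3)[cH:16][c:11]1-[c:15]1[c:12]3[cH:17]cccc3[nH][cH:18]1)C#N)ncc2`, compound Q, and start at its cyano group: that group and a phenyl ring bearing chlorine and fluorine sit side by side on a six-membered ring, this ring shares N13 with a fused five-membered ring, and at C11, bonded to N13, we step across C15-C11 into an indole whose ring nitrogen keeps its hydrogen. The step, each time, is the passage of two joined aromatic rings through a common plane. Put the axes side by side on the board: each joins an atom of a five-membered ring to an atom of a six-membered ring, and every ring system at an axis is a fused pair. Energies and structures rest on the neural network potential OrbMol v2. The difference at the axis lies first in the atom on the five-membered side, nitrogen N4 in compound P and carbon C15 in compound Q; on the six-membered side, compound Q has ring nitrogen N13 bonded to C11 where compound P has carbon C9 bonded to C8. These molecules differ in more than the groups next to the axis. We take compound P first and work round its axis. Of the four atoms beside the axis of compound P, C10 bears a hydrogen, C7 belongs to a fused ring, C5 bears a hydrogen and C9 belongs to a fused ring. Now we turn the rings and mark which edges meet. In the flat form of compound P C7 lines up with C5, and C10 with C9. The twist about N4-C8 of compound P is about 70° in the form it leaves, 6° in the transition structure and about 70° in the form it reaches. At the saddle point the dihedral angle C7-N4-C8-C9 of compound P comes to 174°. On the board we ring the hydrogens that meet during the turn. Where C7 of compound P passes C5, H6···H5 closes to 1.75 Å in the transition structure, and at the transition state, where C10 of compound P meets C9, H10···H2 is down to 1.73 Å. The bond itself and the angle at N4 we check next. N4-C8 of compound P is 1.42 Å at all three points. The angle C7-N4-C8 of compound P goes from 125° in the form it leaves to 127° in the transition state and to 126° in the form it reaches. Now we write down the energies. The measure is gas-phase electronic energy, from the first minimum. The turn demands a climb of 18.2 kcal/mol to the saddle point for compound P. Each barrier comes from one starting conformer only. The end minus the start of compound P comes to 0.1 kcal/mol, and the two count as level. The potential imitates ωB97M-V in def2-TZVPD. We wipe that corner of the board and walk the same circuit around the other axis. Of the four atoms beside the axis of compound Q, C12 belongs to a fused ring, C18 bears a hydrogen, N13 belongs to a fused ring and C16 bears a hydrogen. At the saddle point C12 of compound Q faces C16 and C18 faces N13. The twist about C15-C11 of compound Q goes from about 45° in the form it leaves to 1° at the saddle point and to about 45° in the form it reaches. Where C12 of compound Q passes C16, the nearest approach is H17···H16 at 1.73 Å. Each molecule has a single computed transition state here, and others may exist. End minus start of compound Q comes to 0.7 kcal/mol, and the two count as level. At the top of this turn we read a 7.1 kcal/mol barrier for compound Q. Compound Q passes over a barrier 11.1 kcal/mol lower than that of compound P.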